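`[CH:7]#[N+:1][S-:6].CO[C@@H](C)[CH:8]=[O:9]`

What do these paths share, before anything is computed? Each one begins with the small partner `[CH:7]#[N+:1][S-:6]`, a chain of three atoms in which C7 is triply bonded to N1, N1 is joined to S6, N1 bears a formal positive charge and S6 a formal negative one. The other partner is an aldehyde whose carbonyl group is C8 and O9, and the carbon next to C8 bears a methoxy group and a methyl group. Path 3 is drawn with `CO[C@@H](C)[CH:8]=[O:9]`; path 4 is drawn with `CO[C@H](C)[CH:8]=[O:9]`, which differs from it at that one stereocentre. These are mirror images, and either enantiomer can take either path; the paths differ in that their products are diastereomers. On every path C7 and S6 each take a new bond, one to C8 and one to O9. The double bond C8-O9 drops to a single bond. C7-N1 is drawn triple in the small partner and double in every product. Every product holds a five-membered ring.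

Where, then, do the paths part? The first pair is drawn as `[CH:7]#[N+:1][S-:6].CO[C@@H](C)[CH:8]=[O:9]>>CO[C@@H](C)[C@H:8]1[S:6][N:1]=[CH:7][O:9]1` for path 3 and `[CH:7]#[N+:1][S-:6].CO[C@H](C)[CH:8]=[O:9]>>CO[C@H](C)[C@H:8]1[S:6][N:1]=[CH:7][O:9]1` for path 4: C7-O9 forms and S6-C8 forms. The second pair joins the atoms the other way round: C7-C8 forms and S6-O9 forms, in `[CH:7]#[N+:1][S-:6].CO[C@H](C)[CH:8]=[O:9]>>CO[C@H](C)[C@H:8]1[CH:7]=[N:1][S:6][O:9]1` for path 1 and `[CH:7]#[N+:1][S-:6].CO[C@H](C)[CH:8]=[O:9]>>CO[C@H](C)[C@@H:8]1[CH:7]=[N:1][S:6][O:9]1` for path 2, and these two products differ in the configuration at C8.

For path 1 and for path 2 alike: this way round is one of two ways in which these two partners could add; calculation alone does not settle which way such partners take in an experiment.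

Three things have to be known. How long are the new bonds at each transition state? How high is each barrier from the common zero? And what differs between the two pairs at those transition states?

As for the quantities used below, bond orders are Wiberg bond orders in the IAO basis and charges are IAO charges, at B3LYP-D3(BJ)/def2-SVP. Take the lengths one path at a time. The saddle point of path 3 shows 2.00 Å for C7-O9 and 2.57 Å for S6-C8 at the transition state of path 3. Path 4 has 2.01 Å for C7-O9 and 2.56 Å for S6-C8 at the transition state of path 4. Path 1 has 1.95 Å for C7-C8 and 2.55 Å for S6-O9 at the transition state of path 1. Path 2 has 1.96 Å for C7-C8 and 2.55 Å for S6-O9 at the transition state of path 2. Where do these points stand along their paths? In the calculation, the transition state is early in all four paths.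

What remains to be known is the height of each barrier. For the energies, unless something else is named, an energy here is an electronic energy at ωB97M-V/def2-TZVP on geometries from B3LYP-D3(BJ)/def2-SVP in the gas phase, and a barrier is counted from the separated molecules. The calculation sets the four paths out in rising order of the barrier in electronic energy above the separated molecules at ωB97M-V/def2-TZVP//B3LYP-D3(BJ)/def2-SVP in the gas phase: path 4, 4.0 kcal/mol, and path 3, 4.3 kcal/mol, about the same; path 1, 13.7 kcal/mol, and path 2, 14.5 kcal/mol, about the same. Can the first pair be separated? Within it, the barrier in electronic energy above the separated molecules at ωB97M-V/def2-TZVP//B3LYP-D3(BJ)/def2-SVP in the gas phase of path 4 and that of path 3 lie 0.3 kcal/mol apart, which counts as about the same. Path 4 and path 3 lie too close to name a winner. Across the fork, the barrier in electronic energy above the separated molecules at ωB97M-V/def2-TZVP//B3LYP-D3(BJ)/def2-SVP in the gas phase of path 4 lies 9.7 kcal/mol below that of path 1. Path 2 and path 4 make the other pairing to check: the barrier in electronic energy above the separated molecules at ωB97M-V/def2-TZVP//B3LYP-D3(BJ)/def2-SVP in the gas phase of path 2 lies 10.5 kcal/mol above that of path 4.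

And with the energies taken from the geometry calculation itself? Path 3 has a barrier of 2.3 kcal/mol in electronic energy above the separated molecules at B3LYP-D3(BJ)/def2-SVP in the gas phase on path 3. Path 4 has a barrier of 1.4 kcal/mol in electronic energy above the separated molecules at B3LYP-D3(BJ)/def2-SVP in the gas phase on path 4. Path 1 has a barrier of 8.4 kcal/mol in electronic energy above the separated molecules at B3LYP-D3(BJ)/def2-SVP in the gas phase on path 1. Path 2 has a barrier of 9.7 kcal/mol in electronic energy above the separated molecules at B3LYP-D3(BJ)/def2-SVP in the gas phase on path 2.

What differs at the transition states themselves? Start with the small partner, whose end atoms take the new bonds on every path. For its carbon, the calculation finds, in rising order of the charge on C7 at the transition state: path 1, -0.04 e, and path 2, -0.04 e, about the same; path 3, 0.07 e, and path 4, 0.07 e, about the same. Its sulfur end has its own values: In rising order of the charge on S6 at the transition state: path 3, 0.01 e, and path 4, 0.02 e, about the same; path 2, 0.21 e, and path 1, 0.22 e, about the same. What of the carbonyl atoms? Path 3 has 0.19 e on C8 at the transition state of path 3 and -0.43 e on O9. Path 4 has 0.18 e on C8 at the transition state of path 4 and -0.43 e on O9. Path 1 has 0.16 e on C8 at the transition state of path 1 and -0.45 e on O9. Path 2 has 0.16 e on C8 at the transition state of path 2 and -0.45 e on O9.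

One quantity is still open, the energy of the finished rings. The two sides of each reaction come out in rising order of the reaction energy in electronic energy between the separate, relaxed molecules of the two sides at ωB97M-V/def2-TZVP//B3LYP-D3(BJ)/def2-SVP in the gas phase: path 3, -44.6 kcal/mol, and path 4, -44.0 kcal/mol, about the same; path 2, -30.0 kcal/mol, and path 1, -29.8 kcal/mol, about the same.

Does the charge on C7 go along with the barrier here?

Among the four paths, in every pair that differs in both, the lower barrier in electronic energy above the separated molecules at ωB97M-V/def2-TZVP//B3LYP-D3(BJ)/def2-SVP in the gas phase goes with the more positive charge on C7 at the transition state.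

Does the charge on S6 go along with the barrier here?

Among the four paths, in every pair that differs in both, the lower barrier in electronic energy above the separated molecules at ωB97M-V/def2-TZVP//B3LYP-D3(BJ)/def2-SVP in the gas phase goes with the less positive charge on S6 at the transition state.

Does the reaction energy go along with the barrier here?

Among the four paths, in every pair that differs in both, the lower barrier in electronic energy above the separated molecules at ωB97M-V/def2-TZVP//B3LYP-D3(BJ)/def2-SVP in the gas phase goes with the lower reaction energy between the separate, relaxed molecules of the two sides.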